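In `Clc1ccccc1-[c:3]1[n:9][n:4][cH:1][n:8][n:10]1`, C3 bears an ortho-chlorophenyl group and C1 bears a hydrogen; both carbons sit in a tetrazine, a six-membered ring of two carbon and four nitrogen atoms, with N9 and N10 as the neighbours of C3 and N4 and N8 as the neighbours of C1. In `C[C:6]#[CH:11]`, C6 bears a methyl group, C11 bears a hydrogen, and a triple bond joins the two carbons. The reaction as drawn is `Clc1ccccc1-[c:3]1[n:9][n:4][cH:1][n:8][n:10]1.C[C:6]#[CH:11]>>C[C:6]1=[CH:11][C@@H:1]2[N:4]=[N:9][C@@:3]1(c1ccccc1Cl)[N:10]=[N:8]2`. The step drawn here, read from left to right, is a Diels-Alder reaction of an azine with an alkyne. C1 and C3 are the ring carbons opposite each other, linked on one side through N4 and N9 and on the other through N8 and N10. The two bonds that form are C3-C6, between the aryl-bearing ring carbon and the methyl-bearing alkyne carbon, and C1-C11, between the two carbons that bear hydrogen. C6-C11 drops to a double bond. In the ring, C3-N9, C3-N10, N4-C1 and N8-C1 each drop to a single bond, while N9-N4 and N10-N8 each rise to a double bond. The product `C[C:6]1=[CH:11][C@H:1]2[N:8]=[N:10][C@:3]1(c1ccccc1Cl)[N:9]=[N:4]2` is a bicycle with C1 and C3 as bridgeheads and three two-atom bridges: N4-N9, N8-N10 and C6-C11. C3 now bears the aryl group, N9, N10 and C6; C1 bears its hydrogen, N4, N8 and C11. On geometries from B3LYP-D3(BJ)/def2-SVP throughout: electronic energies in the gas phase, with barriers from the separated molecules. This step's barrier reads 21.0 kcal/mol at B3LYP/def2-SVP and 10.6 kcal/mol at B3LYP-D3(BJ)/def2-SVP, a move by -10.4 kcal/mol. For that change the class's median is -9.1 kcal/mol over 182 steps computed alike; eight of ten lie between -10.9 kcal/mol and -7.2 kcal/mol; this step lies inside that span. For a next step computed alike, put the B3LYP-D3(BJ)/def2-SVP barrier at the B3LYP/def2-SVP barrier plus the class's median, allowance 1.9 kcal/mol: the sum lay that near in eight of ten or more of the steps counted. This step's own barriers, 21.0 kcal/mol at B3LYP/def2-SVP and 10.6 kcal/mol at B3LYP-D3(BJ)/def2-SVP, differ by 10.4 kcal/mol; once the median is added the distance is 1.3 kcal/mol (the sum: 11.9 kcal/mol): within the allowance. This step is not among the 182 steps counted.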